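The cyclopentyl member: `C[N+:2](C)([O-:5])[CH2:8][C:7]#[C:3]C1CCCC1>>C[N:2](C)[O:5][C:3](C1CCCC1)=[C:7]=[CH2:8]`. The 4-methylphenyl member: `Cc1ccc([C:3]#[C:7][CH2:8][N+:2](C)(C)[O-:5])cc1>>Cc1ccc([C:3](=[C:7]=[CH2:8])[O:5][N:2](C)C)cc1`. The two reactions shown share their class: either one, taken from left to right as drawn, is a [2,3] shift of propargylamine N-oxides to O-allenyl hydroxylamines.

The single change between the two structures is the group on C3: a saturated five-membered ring in the cyclopentyl member, a six-membered benzene ring bearing a methyl group in the 4-methylphenyl member. On the left-hand side of each reaction stands an overall neutral molecule with separated formal charges: positive on N2, negative on O5. N2 carries O5, two methyl groups and the methylene carbon C8, and C8 is attached to C7 of the triple bond C3-C7. On the right-hand side stands an allene running from C3 through C7 to the terminal methylene carbon C8; O5 carries N2 and its two methyl groups, and both atoms are free of formal charge. In both reactions the right-hand side has the new bond C3-O5, and the bond C8-N2 is lost. C3-C7 drops from a triple to a double bond, and C7-C8 rises to a double bond. The changed group sits directly on C3 on each side, an atom whose bonds change. The methyl group of the 4-methylphenyl ring stands further off, opposite the ring carbon attached to C3.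

Lower means further towards the negative; at 1.0 kcal/mol or less apart, two reaction energies are too close to call; either member's reaction energy is a difference between the reactant and the product, each at its lowest located minimum: right-hand side less left-hand side; the four reaction energies are electronic energies, computed at B3LYP-D3(BJ)/def2-SVP; the structures of reactants and products were optimised once, in the gas phase, and both media use them. In the gas phase, -19.8 kcal/mol is computed as the reaction energy of the cyclopentyl member, -18.6 kcal/mol as that of the 4-methylphenyl member; the two differ by 1.2 kcal/mol, with the cyclopentyl member the lower. The reaction energies in a conductor-like polarizable continuum model of acetonitrile are -11.7 kcal/mol (the cyclopentyl member) and -11.0 kcal/mol (the 4-methylphenyl member); neither is named as the lower, since 0.7 kcal/mol is too close to call. The difference, the 4-methylphenyl member's reaction energy less the cyclopentyl member's, is what a formal exchange would cost or give: the 4-methylphenyl member's reaction forwards together with the cyclopentyl member's backwards. On going from the gas phase to the conductor-like model of acetonitrile the reaction energy of the cyclopentyl member shifts by +8.1 kcal/mol, the one of the 4-methylphenyl member by +7.6 kcal/mol; the difference was +1.2 kcal/mol and becomes +0.7 kcal/mol: a change of 0.5 kcal/mol. For 46 counted pairs from 36 reactions of the class, this change of medium shifts a reaction energy by 6.5 kcal/mol and the difference within a pair by 0.4 kcal/mol, median sizes; in eight pairs out of ten the difference changes by at most 0.9 kcal/mol; of 25 pairs with a lower member in the gas phase, that member is still the lower in the conductor-like model of acetonitrile in 22, the other one in none, and the call is too close in 3; this pair is one of the pairs counted for the class. For a pair of the class that was not counted, the difference in the gas phase serves as the estimate in the conductor-like model of acetonitrile, to within 0.9 kcal/mol eight times out of ten; the lower member stays the lower in 22 of 25 pairs that can be ranked; one reaction energy alone shifts by 6.5 kcal/mol in the median, at least double the 0.4 kcal/mol of a difference; what is measured is the change of medium, not the error of the continuum model. This pair's own difference changes by 0.5 kcal/mol between the two settings, within the rule's 0.9 kcal/mol; the cyclopentyl member lies lower in the gas phase, while in the conductor-like model of acetonitrile no lower member can be named.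

How often such an estimate holds was counted on some computed cases of the class; for further cases it may hold less often.

The gas-phase reaction energies are better taken from ωB97M-V/def2-TZVP, which on the same geometries gives -13.4 kcal/mol for the cyclopentyl member and -12.5 kcal/mol for the 4-methylphenyl member.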